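The bonds to be made and broken are named by the labels of `CO[C:4]([CH:2]=[CH2:1])=[CH2:3].C1CC[C:9](=[S:5])C1>>CO[C:4]1=[CH:2][CH2:1][S:5][C:9]2(CCCC2)[CH2:3]1`. The step drawn here, read from left to right, is a hetero-Diels-Alder reaction of a diene with a thiocarbonyl compound. The left side holds two molecules. One is a butadiene with a methoxy group on C4, an inner carbon of the chain; C3 and C1 are its two methylene ends, and C2 carries one hydrogen. The other is cyclopentanethione, whose ring carbon C9 is doubly bonded to S5. The right side holds one molecule. Two bonds are new there: C3-C9 forms between a methylene end and the thiocarbonyl carbon, and C1-S5 forms between the other methylene end and sulfur. No bond breaks entirely. C3-C4 drops to a single bond, C2-C1 drops to a single bond, and C9-S5 drops to a single bond. C4-C2 rises to a double bond, with the methoxy group on its C4 end. The product has a six-membered ring of five carbons and one sulfur atom. A five-membered carbocycle shares one carbon with that ring. In the product, C9 is bonded to S5, C3 and two methylene carbons of the carbocycle, and it carries no hydrogen. A reaction energy is the difference between the separate, relaxed molecules of the two sides; one set of geometries, optimised at B3LYP-D3(BJ)/def2-SVP, serves both levels; the energies are electronic, in the gas phase. From B3LYP-D3(BJ)/def2-SVP to ωB97M-V/def2-TZVP this step's reaction energy goes from -37.6 kcal/mol to -39.3 kcal/mol: a shift of -1.7 kcal/mol. For this class (160 counted steps), the shift has its median at -3.8 kcal/mol; -5.9 kcal/mol to -1.6 kcal/mol holds eight of ten; among those counted, this step lies inside that span. As to a further step of the class, the class's rule gives that step's reaction energy at ωB97M-V/def2-TZVP as the one at B3LYP-D3(BJ)/def2-SVP less 3.8 kcal/mol; 2.2 kcal/mol is the margin (how far that span reaches from its median); such a margin covers the move from one level to the other and says nothing of the error left at the second; in this class the margin exceeds half of the median shift (2.2 kcal/mol against 3.8 kcal/mol): eight of ten counted steps shift the same way, by anything from -5.9 kcal/mol to -1.6 kcal/mol, so the rule gives the direction rather than the size. For this step the rule yields -37.6 kcal/mol less 3.8 kcal/mol, that is -41.4 kcal/mol, against -39.3 kcal/mol at ωB97M-V/def2-TZVP; the two values lie 2.1 kcal/mol apart, inside the margin; without the median shift the two values lie 1.7 kcal/mol apart: on this step the rule widens the gap.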